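The question is what "the barrier" of the step `N#C[CH2:4][C:8]1([N+:9](=[O:3])[O-:5])CCC1>>N#C[CH:4]=[C:8]1CCC1.[N:9](=[O:3])[OH:5]` amounts to, given that one saddle point can be quoted as several correct numbers.

H4-O5 forms, H4-C4 breaks and C8-N9 breaks; C4-C8 rises to a double bond in the same step. The reactant `N#C[CH2:4][C:8]1([N+:9](=[O:3])[O-:5])CCC1` has a four-membered carbon ring, and one ring carbon carries the nitro group beside a methylene group that bears the cyano group. The hydrogen H4 leaves C4, the carbon next to the cyano group, and ends on O5 of the nitro group, while N9 parts from the ring carbon C8. What remains is `N#C[CH:4]=[C:8]1CCC1`, with the ring joined to C4 by a double bond, and `O=NO` departs as a separate molecule. The step drawn here, read from left to right, is a five-centre loss of nitrous acid from a nitroalkane.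

How high does the saddle point stand above the reactant end of the path? Does that height change when the same structures go to other levels? What does a continuum medium do to it? And where does the step end?

Unless something else is named, barriers are counted from the minimum at the reactant end of the path and given in electronic energy, in the gas phase, at ωB97M-V/def2-TZVP//B3LYP-D3(BJ)/def2-SVP. The step carries a barrier of 43.2 kcal/mol above the minimum at the reactant end of the path, in electronic energy at ωB97M-V/def2-TZVP//B3LYP-D3(BJ)/def2-SVP in the gas phase.

Other values stand beside this one. One set of structures, the saddle point and the minima on both sides as optimised at B3LYP-D3(BJ)/def2-SVP, gives a barrier in electronic energy above the minimum at the reactant end of the path in the gas phase of 39.7 kcal/mol at B3LYP-D3(BJ)/def2-SVP, 43.8 kcal/mol at M06-2X/6-311+G(d,p), 47.1 kcal/mol at M06-2X/6-31G(d) and 43.2 kcal/mol at ωB97M-V/def2-TZVP.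

The shifts against the geometry's own level come next. With B3LYP-D3(BJ)/def2-SVP as the reference, M06-2X/6-311+G(d,p)//B3LYP-D3(BJ)/def2-SVP gives a barrier, counted from the minimum at the reactant end of the path, that is 4.1 kcal/mol higher, in electronic energy in the gas phase. With B3LYP-D3(BJ)/def2-SVP as the reference, M06-2X/6-31G(d)//B3LYP-D3(BJ)/def2-SVP gives a barrier, counted from the minimum at the reactant end of the path, that is 7.4 kcal/mol higher, in electronic energy in the gas phase.

Now the continuum media, two models for each of two solvents. For the first solvent, going from the gas phase to a conductor-like polarizable continuum model of acetonitrile at B3LYP-D3(BJ)/def2-SVP, in electronic energy, raises the barrier, counted from the minimum at the reactant end of the path, by 1.3 kcal/mol. With the second model of that solvent, going from the gas phase to the SMD (solvation model based on density) continuum model of acetonitrile at B3LYP-D3(BJ)/def2-SVP, in electronic energy, raises the barrier, counted from the minimum at the reactant end of the path, by 1.5 kcal/mol. The other solvent comes last. Going from the gas phase to a conductor-like polarizable continuum model of toluene at B3LYP-D3(BJ)/def2-SVP, in electronic energy, moves the barrier, counted from the minimum at the reactant end of the path, by 0.7 kcal/mol: the two values count as about the same. Going from the gas phase to the SMD (solvation model based on density) continuum model of toluene at B3LYP-D3(BJ)/def2-SVP, in electronic energy, moves the barrier, counted from the minimum at the reactant end of the path, by 0.4 kcal/mol: the two values count as about the same.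

There remains the end of the path. The step has a 14.3 kcal/mol reaction energy between the minima at the two ends of the path, in electronic energy at ωB97M-V/def2-TZVP//B3LYP-D3(BJ)/def2-SVP in the gas phase. The path shows a 16.4 kcal/mol reaction energy between the minima at the two ends of the path, in electronic energy at B3LYP-D3(BJ)/def2-SVP in the gas phase.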